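Good morning, everyone. Take a look at the molecule on the board, `O=C1C[C@@H](c2cccc(C(F)(F)F)c2)O1`. It holds a four-membered ring. Both of today's paths start from this one structure, and both end by taking that ring apart into two molecules. Now read the labels on `O=[C:7]1[CH2:6][C@@H:9](c2cccc(C(F)(F)F)c2)[O:2]1`. The ring atoms are O2, C7, C6 and C9. C7 carries the carbonyl oxygen, C9 carries the aryl ring with its trifluoromethyl group, and C6 is a methylene.

What do the paths have in common? Each breaks two ring bonds that share no atom, and each turns the remaining two ring bonds into double bonds. Where, then, is the fork? It lies in which pair goes.

Here is the loss of carbon dioxide: `O=[C:7]1[CH2:6][C@@H:9](c2cccc(C(F)(F)F)c2)[O:2]1>>O=[C:7]=[O:2].FC(F)(F)c1cccc([CH:9]=[CH2:6])c1`. C6-C7 breaks and C9-O2 breaks. C6-C9 rises to a double bond, and O2-C7 rises to a double bond. Follow the atoms: C7 keeps both of its oxygens and leaves as `O=C=O`, while C6 and C9 stay with the aryl ring in the alkene `C=Cc1cccc(C(F)(F)F)c1`.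

Here is the loss of a ketene: `O=[C:7]1[CH2:6][C@@H:9](c2cccc(C(F)(F)F)c2)[O:2]1>>O=[C:7]=[CH2:6].FC(F)(F)c1cccc([CH:9]=[O:2])c1`. C6-C9 breaks and O2-C7 breaks. C6-C7 rises to a double bond, and C9-O2 rises to a double bond. This time C6 and C7 leave as `C=C=O`, and O2 stays on C9 in the aldehyde `O=Cc1cccc(C(F)(F)F)c1`. Notice that each ring bond broken on one path gains double-bond character on the other.

You have three open questions. How far has each breaking bond gone at each transition state? How high is each barrier? And what tells the two transition states apart?

Begin with the loss of carbon dioxide. The optimised saddle point has lengths of 1.73 Å for C6-C7 and 2.23 Å for C9-O2 at the transition state of the loss of carbon dioxide path. Distances need a companion, and here it is the bond order: bond orders are Wiberg bond orders in the IAO basis, at B3LYP-D3(BJ)/def2-SVP. What does that give for the bond at C7? C6-C7 has made 34% of its change in bond order at the transition state of the loss of carbon dioxide path. And for the bond at O2? C9-O2 has made 81% of its change in bond order.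

Turn now to the loss of a ketene, with its own pair of breaking bonds. Its saddle point has lengths of 2.41 Å for C6-C9 and 1.61 Å for O2-C7 at the transition state of the loss of a ketene path. How far has the carbon-carbon bond gone? C6-C9 has made 68% of its change in bond order at the transition state of the loss of a ketene path. And the carbon-oxygen bond? O2-C7 has made 42% of its change in bond order at the transition state of the loss of a ketene path.

Now for the energies. Unless something else is named, an energy here is an electronic energy at ωB97M-V/def2-TZVP on geometries from B3LYP-D3(BJ)/def2-SVP in the gas phase, and a barrier is counted from the reactant at its lowest located minimum. Put the two saddle points side by side, and going from the loss of a ketene path to the loss of carbon dioxide path lowers the barrier in electronic energy above the reactant at its lowest located minimum at ωB97M-V/def2-TZVP//B3LYP-D3(BJ)/def2-SVP in the gas phase by 13.5 kcal/mol, from 53.9 kcal/mol to 40.4 kcal/mol. What is the verdict on the pair? The loss of carbon dioxide path is favoured over the loss of a ketene path, of the paths computed. Look at the product side as well: the reaction energy in electronic energy between the separate, relaxed molecules of the two sides at ωB97M-V/def2-TZVP//B3LYP-D3(BJ)/def2-SVP in the gas phase on the loss of a ketene path, 28.4 kcal/mol, is higher than that on the loss of carbon dioxide path, -10.1 kcal/mol.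

What tells the two saddle points apart? Start with where each stands along its path: the transition state is central in both paths. Then go back to the bonds, and keep your eye on C9, the atom with the aryl ring. C9-O2 and C6-C9 both end there. Which breaking bond has come further on each path? At the transition state of the loss of carbon dioxide path, C9-O2 is further along than C6-C7. On the other path, at the transition state of the loss of a ketene path, O2-C7 is less advanced than C6-C9.

How does the gap hang on the method? For your own judgement, the barrier in electronic energy above the reactant at its lowest located minimum at B3LYP-D3(BJ)/def2-SVP in the gas phase on the loss of a ketene path, 46.7 kcal/mol, is higher than that on the loss of carbon dioxide path, 33.5 kcal/mol.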